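`C[CH:2]=[C:1]=O.FC(F)(F)[CH:5]=[O:9]`

A methyl group sits on C2 of methylketene, `C[CH:2]=[C:1]=O`, next to the central carbon C1. The aldehyde partner carries O9 and one hydrogen on C5, along with the one group that varies: trifluoromethyl in `[O:9]=[CH:5]C(F)(F)F`, isopropyl in `CC(C)[CH:5]=[O:9]`. The varied group stands directly on an atom that gains a bond. C2-C5 forms and C1-O9 forms, while C2-C1 drops to a single bond and C5-O9 drops to a single bond. The product of each reaction holds a four-membered ring, as in `C[C@H]1C(=O)O[C@H]1C(F)(F)F`.

The forecaster reasoned that a strongly electron-withdrawing group on C5 should lower the empty carbonyl orbital of the aldehyde. C5 would then be a far better acceptor for C2, and attack by C2 on C5 would become much easier. The trifluoromethyl group was thought to do exactly this through induction. The isopropyl group should instead raise that orbital and disfavour bond formation at C5. The forecaster concluded that the trifluoromethyl member would have the lower barrier, and it guessed a size for the gap between the two barriers.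

Barriers are counted from the separated molecules; unless something else is named they are given in electronic energy, in the gas phase, at ωB97M-V/def2-TZVP//B3LYP-D3(BJ)/def2-SVP. The blind forecast that the trifluoromethyl member would have the lower barrier holds: the barrier in electronic energy above the separated molecules at ωB97M-V/def2-TZVP//B3LYP-D3(BJ)/def2-SVP in the gas phase for the isopropyl member, 23.1 kcal/mol, is higher than that for the trifluoromethyl member, 17.7 kcal/mol. On the size of the gap, the blind forecast of 6.0 kcal/mol for the gap by which the trifluoromethyl member would lie below the other, both barriers taken in electronic energy above the separated molecules at ωB97M-V/def2-TZVP//B3LYP-D3(BJ)/def2-SVP in the gas phase, came out 0.6 kcal/mol too large, which counts as a hit. In the calculation, the barrier in electronic energy above the separated molecules at ωB97M-V/def2-TZVP//B3LYP-D3(BJ)/def2-SVP in the gas phase of the trifluoromethyl member lies 5.4 kcal/mol below that of the isopropyl member.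

Charges are IAO charges and bond orders are Wiberg bond orders in the IAO basis, at B3LYP-D3(BJ)/def2-SVP. The transition state of each member now comes under view, and the two new bonds are the place to begin. The transition state is early in both members. For the trifluoromethyl member, at the transition state of the trifluoromethyl member, C1-O9 is less advanced than C2-C5. How evenly do the two new bonds change in each member? The calculation finds that the synchronicity at the transition state of the isopropyl member, 0.87, is larger than that at the transition state of the trifluoromethyl member, 0.62. The two members are about the same in the mean share of their change in bond order that the two forming bonds have made and the charge on C2, all at the transition state.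

Next come the charges on the carbons that receive the new bonds. At C5, which bears the varied group, the charge on C5 at the transition state of the isopropyl member, 0.24 e, is more positive than that at the transition state of the trifluoromethyl member, 0.18 e. At C1, the central carbon of the ketene, the charge on C1 at the transition state of the trifluoromethyl member, 0.52 e, is more positive than that at the transition state of the isopropyl member, 0.45 e. As to where each step ends, the reaction energy in electronic energy between the separate, relaxed molecules of the two sides at ωB97M-V/def2-TZVP//B3LYP-D3(BJ)/def2-SVP in the gas phase for the trifluoromethyl member, -40.0 kcal/mol, is lower than that for the isopropyl member, -34.1 kcal/mol. The same two barriers can be read once more from the energies of the geometry optimisation. The barrier in electronic energy above the separated molecules at B3LYP-D3(BJ)/def2-SVP in the gas phase for the trifluoromethyl member, 15.4 kcal/mol, is lower than that for the isopropyl member, 19.9 kcal/mol. One reacting atom remains, the carbonyl oxygen O9, and the charge on O9 at the transition state of the isopropyl member, -0.41 e, is more positive than that at the transition state of the trifluoromethyl member, -0.53 e.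

Does the charge on O9 go along with the barrier here?

In this pair the lower barrier in electronic energy above the separated molecules at ωB97M-V/def2-TZVP//B3LYP-D3(BJ)/def2-SVP in the gas phase goes with the more negative charge on O9 at the transition state.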